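`CC[S+:2]([CH2:3][CH3:6])[CH-:8]c1c(F)c(F)c(F)c(F)c1F>>[CH2:6]=[CH2:3].CC[S:2][CH2:8]c1c(F)c(F)c(F)c(F)c1F`

`CC[S+:2]([CH2:3][CH3:6])[CH-:8]c1ccc([N+](=O)[O-])cc1>>[CH2:6]=[CH2:3].CC[S:2][CH2:8]c1ccc([N+](=O)[O-])cc1`

Read from left to right, both reactions drawn here are of one class: each is an alpha',beta elimination of a free sulfonium ylide over five centres, the ylide carbon taking the beta hydrogen, giving an alkene and a sulfide.

The single change between the two structures is the group on C8: the pentafluorophenyl member carries there a benzene ring with five fluorine atoms, the 4-nitrophenyl member a benzene ring with one nitro group, para to the ring carbon attached to C8. Everything else in the two reactants is alike. Each reactant is a sulfonium ylide in which S2 bears a formal positive charge and C8 a formal negative charge. S2 is bonded to two ethyl groups and to C8, and C8 carries one hydrogen besides its ring. In the ethyl group that reacts, C3 is the methylene carbon attached to S2, and C6 is the methyl carbon, which holds H6. The bond changes are the same in both members: H6-C8 forms, H6-C6 breaks, C3-S2 breaks, and C6-C3 rises to a double bond. The varied ring is attached directly to C8, a reacting atom, the carbon that receives H6; none of the ring's own atoms takes part in a bond that forms or breaks. Both members give ethene, built from C3 and C6. The second product of each is a neutral sulfide, in which S2 holds the remaining ethyl group and C8, and C8 is a methylene carbon carrying the ring of its member.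

A barrier means, for both members, the height above the reactant at its lowest located minimum; both kinds of energy rest on the geometries computed at B3LYP-D3(BJ)/def2-SVP, and the harmonic frequencies are computed there too; gaps of 1.0 kcal/mol or less are left uncalled; the numbers compared are barriers at B3LYP-D3(BJ)/def2-SVP in the gas phase; 298.15 K and 1 atm, ideal gas, are the conditions of the free energies.

In electronic energy the barrier is 13.8 kcal/mol for the pentafluorophenyl member and 16.6 kcal/mol for the 4-nitrophenyl member; between the two lies a gap of 2.8 kcal/mol, the pentafluorophenyl member being the lower.

In free energy one finds a barrier of 11.9 kcal/mol for the pentafluorophenyl member and of 14.4 kcal/mol for the 4-nitrophenyl member, a gap of 2.5 kcal/mol with the pentafluorophenyl member as the lower.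

The pentafluorophenyl member's barrier moves by -1.9 kcal/mol from electronic energy to free energy, the 4-nitrophenyl member's by -2.2 kcal/mol: the gap (the 4-nitrophenyl member's barrier less the pentafluorophenyl member's) goes from +2.8 kcal/mol to +2.5 kcal/mol and so moves by 0.3 kcal/mol.

For the 40 pairs counted in this class, which 33 reactions make up, by size, the median move is 2.1 kcal/mol for a barrier and 0.4 kcal/mol for a gap, and eight gaps of ten move by 0.8 kcal/mol or less; the order that is called in electronic energy, in 24 pairs, stands in free energy in 21, is turned round in none and is too close to call in 3; the count takes in this pair too.

Should a further pair of this class come up, the gap in electronic energy stands for the gap in free energy, give or take 0.8 kcal/mol in eight cases of ten; the barriers themselves move at least twice as far: 2.1 kcal/mol in the median against 0.4 kcal/mol; these numbers are on the change of the kind of energy alone, not on how true the harmonic treatment is.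

This pair's gap moves by 0.3 kcal/mol, within the allowance of 0.8 kcal/mol; the pentafluorophenyl member has the lower barrier in electronic energy and in free energy alike: the order holds.

How often such an estimate holds was counted on some computed cases of the class; for further cases it may hold less often.

On the same geometries the more reliable ωB97M-V/def2-TZVP gives electronic barriers of 23.1 kcal/mol for the pentafluorophenyl member and 26.0 kcal/mol for the 4-nitrophenyl member.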